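Start with what sits on the reacting atoms. The first partner, `C/[CH:6]=[N+:8](/C)[O-:7]`, carries a methyl group on C6 and another on N8, with a formal positive charge on N8 and a formal negative charge on O7. The three atoms C6, N8 and O7 stand in a row, joined as drawn by a double bond and a single bond. The second partner, `FC(F)(F)[C:9]#[CH:2]`, is an alkyne with two unlike ends. C9 bears the trifluoromethyl group and C2 bears only a hydrogen.

The product is `C[C@@H:6]1[N:8](C)[O:7][CH:2]=[C:9]1C(F)(F)F`. Its ring has five members, made up of C6, N8, O7, C2 and C9. Reading the connections, the methyl-bearing carbon has joined the carbon with the trifluoromethyl group, and the oxygen has joined the hydrogen-bearing end of the alkyne. In bond terms, C6-C9 forms and O7-C2 forms. C6-N8 drops to a single bond, and the formal charges on N8 and O7 are gone in the product. The triple bond C9-C2 is left as the double bond of the ring.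

Three things are open. Where on the way from reactants to product does the top of the hill lie? How high is it? And do the carbon-carbon bond and the oxygen-carbon bond close as a pair, or does one go while the other waits?

Some conventions are needed to follow the path. For the energies, barriers are counted from the complex of the two partners; unless something else is named they are given in electronic energy, in the gas phase, at B3LYP-D3(BJ)/def2-SVP. For the bonding, charges are IAO charges and bond orders are Wiberg bond orders in the IAO basis.

The place to look at is the summit, and there the two gaps that are to become ring bonds. The calculation finds that at 40% of the stretch of the path in which the bonds change the electronic energy at B3LYP-D3(BJ)/def2-SVP in the gas phase is 11.5 kcal/mol above the complex of the two partners, with C6-C9 at 2.29 Å (bond order 0.27), O7-C2 at 2.04 Å (0.35). Here the reacting atoms form a ring of five atoms. That summit is an 11.5 kcal/mol barrier in electronic energy above the complex of the two partners at B3LYP-D3(BJ)/def2-SVP in the gas phase. A single-point energy on the same geometry yields a 14.0 kcal/mol barrier in electronic energy above the complex of the two partners at ωB97M-V/def2-TZVP//B3LYP-D3(BJ)/def2-SVP in the gas phase.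

Past the summit, the thing to watch is again the same pair of distances, together with where the energy stands against the starting complex. Close to the product end of the path, at 97% of the stretch of the path in which the bonds change the electronic energy at B3LYP-D3(BJ)/def2-SVP in the gas phase is 35.1 kcal/mol below the complex of the two partners, with C6-C9 at 1.62 Å (bond order 0.92), O7-C2 at 1.41 Å (1.04).

That leaves the question of sequence for the two ring-closing bonds, one at the substituted end of the alkyne and one at its free end. Followed through the whole computed path, along the path O7-C2 and C6-C9 change together.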